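Reading `C[N-:4][N+:9]#[C:2]C(=O)OC` as drawn: C2 carries the ester group and is bonded to N9, which bears the formal positive charge. N9 is bonded to N4, which bears the formal negative charge and a methyl group. In `[CH:7]#[C:6]C`, C6 carries a methyl group and C7 carries a hydrogen. The new bonds are C2-C7 and N4-C6, and they close a ring of five atoms: C2, N9, N4, C6 and C7.

The step drawn here, read from left to right, is a 1,3-dipolar cycloaddition of a nitrile imine to an alkyne.

How high should the climb be? The forecaster reasoned that this dipole should be reactive, with a small singlet-triplet gap and a low distortion cost. It reasoned that the ester group on C2 should activate the dipole further. The forecaster expected the small, rigid alkyne to help keep the barrier low as well. For the overall step, the forecaster reasoned that two pi bonds would be traded for two sigma bonds. The forecaster expected the pyrazole product to gain stabilisation from its ring, so the reaction energy should be strongly negative.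

Before any energy, one convention for these notes: energies are given in electronic energy at ωB97M-V/def2-TZVP//B3LYP-D3(BJ)/def2-SVP in the gas phase, unless something else is named, and a barrier is counted from the separated molecules. For the saddle point, the calculation gives a 9.0 kcal/mol barrier in electronic energy above the separated molecules at ωB97M-V/def2-TZVP//B3LYP-D3(BJ)/def2-SVP in the gas phase. The blind forecast of 12.0 kcal/mol for the barrier in electronic energy above the separated molecules at ωB97M-V/def2-TZVP//B3LYP-D3(BJ)/def2-SVP in the gas phase lies 3.0 kcal/mol over the calculated value.

Now the same saddle point in other kinds of energy. Zero-point energy comes in first, with a 9.7 kcal/mol barrier in electronic energy with zero-point energy above the separated molecules at ωB97M-V/def2-TZVP//B3LYP-D3(BJ)/def2-SVP in the gas phase. Enthalpy is the next rung, with a 9.3 kcal/mol barrier in enthalpy above the separated molecules at ωB97M-V/def2-TZVP//B3LYP-D3(BJ)/def2-SVP in the gas phase. The harmonic free energy comes out as a 20.9 kcal/mol barrier in free energy (harmonic, 1 atm) above the separated molecules at ωB97M-V/def2-TZVP//B3LYP-D3(BJ)/def2-SVP in the gas phase. Treating the low modes after Grimme yields a 21.1 kcal/mol barrier in free energy (low modes after Grimme, 1 atm) above the separated molecules at ωB97M-V/def2-TZVP//B3LYP-D3(BJ)/def2-SVP in the gas phase.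

A standard state is the reference concentration or pressure at which every species is taken when a free energy is quoted; for dissolved species, that reference is the molar concentration. Switching the reference to that convention yields a 19.0 kcal/mol barrier in free energy (harmonic, 1 M) above the separated molecules at ωB97M-V/def2-TZVP//B3LYP-D3(BJ)/def2-SVP in the gas phase. With the Grimme treatment of the low modes, the entry is a 19.2 kcal/mol barrier in free energy (low modes after Grimme, 1 M) above the separated molecules at ωB97M-V/def2-TZVP//B3LYP-D3(BJ)/def2-SVP in the gas phase.

Next, the methods, all on the same structures. On the geometries optimised at B3LYP-D3(BJ)/def2-SVP, the saddle point's and those of the minima on both sides, the barrier in electronic energy above the separated molecules in the gas phase comes to 3.7 kcal/mol at B3LYP-D3(BJ)/def2-SVP, 8.7 kcal/mol at M06-2X/6-311+G(d,p), 10.5 kcal/mol at M06-2X/def2-TZVP, 10.4 kcal/mol at ωB97X-D/def2-TZVP and 9.0 kcal/mol at ωB97M-V/def2-TZVP.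

Now the gaps to the first entry of that list, one at a time. Set against B3LYP-D3(BJ)/def2-SVP, M06-2X/6-311+G(d,p)//B3LYP-D3(BJ)/def2-SVP raises the barrier, counted from the separated molecules, by 4.9 kcal/mol, both in electronic energy in the gas phase. Set against B3LYP-D3(BJ)/def2-SVP, M06-2X/def2-TZVP//B3LYP-D3(BJ)/def2-SVP raises the barrier, counted from the separated molecules, by 6.8 kcal/mol, both in electronic energy in the gas phase. Set against B3LYP-D3(BJ)/def2-SVP, ωB97X-D/def2-TZVP//B3LYP-D3(BJ)/def2-SVP raises the barrier, counted from the separated molecules, by 6.7 kcal/mol, both in electronic energy in the gas phase.

The product side remains. Between reactants and pyrazole, the computed result is a reaction energy in electronic energy between the separate, relaxed molecules of the two sides at ωB97M-V/def2-TZVP//B3LYP-D3(BJ)/def2-SVP in the gas phase that comes to -115.4 kcal/mol. The blind forecast of -78.0 kcal/mol for the reaction energy in electronic energy between the separate, relaxed molecules of the two sides at ωB97M-V/def2-TZVP//B3LYP-D3(BJ)/def2-SVP in the gas phase lies 37.4 kcal/mol over the calculated value.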